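Start with what sits at the reacting atoms in `CC(=O)[N-:6][N+:1](C)=[CH2:4].C[CH:8]=[CH2:5]>>CC(=O)[N:6]1[N:1](C)[CH2:4][C@@H:8](C)[CH2:5]1`. The step drawn here, read from left to right, is a 1,3-dipolar cycloaddition of an azomethine imine to an alkene. On the azomethine imine, N6 carries the negative charge and an acetyl group, its neighbour N1 carries the positive charge and a methyl group, and C4 is a methylene end double-bonded to N1. On propene, C8 is the alkene carbon with the methyl group and one hydrogen, and C5 is the methylene end. Two bonds form: C4-C8 joins the methylene end of the dipole to the methyl-bearing alkene carbon, and N6-C5 joins the acetyl-bearing nitrogen to the methylene end of the alkene. C4-N1 drops to a single bond, and C8-C5 drops to a single bond. New in the product is a five-membered ring of N6, N1, C4, C8 and C5, with both formal charges gone. C8 now bears two ring carbons, its methyl group and one hydrogen, and is drawn as a stereocentre with one defined configuration. On geometries from B3LYP-D3(BJ)/def2-SVP throughout: electronic energies in the gas phase, with barriers from the separated molecules. Between B3LYP-D3(BJ)/def2-SVP and B3LYP-D3(BJ)/def2-TZVP this step's barrier moves by +3.8 kcal/mol: from 8.2 kcal/mol to 12.0 kcal/mol. Its class, 97 steps computed alike, has a median of +4.2 kcal/mol for that change, with eight of ten from +3.5 kcal/mol to +5.0 kcal/mol: this step lies inside that span. The barrier at B3LYP-D3(BJ)/def2-TZVP of a next step computed alike is estimated by its barrier at B3LYP-D3(BJ)/def2-SVP with the class's median added, give or take 0.8 kcal/mol: in the class itself that held for eight of ten or more of the steps. With nothing added this step's barriers at B3LYP-D3(BJ)/def2-SVP and at B3LYP-D3(BJ)/def2-TZVP lie 3.8 kcal/mol apart; adding the median gives 12.4 kcal/mol and leaves 0.4 kcal/mol: within the allowance. This step belongs to the 97 steps counted.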